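`C[C@@:8]12[CH:9]=[CH:5][C@@H:1]([O:6][C:11]1=O)[CH:10]=[C:7]2C(F)(F)F>>C[c:8]1[cH:9][cH:5][cH:1][cH:10][c:7]1C(F)(F)F.O=[C:11]=[O:6]`

`CS[C:7]1=[CH:10][C@H:1]2[CH:5]=[CH:9][C@:8]1(C)[C:11](=O)[O:6]2>>CS[c:7]1[c:8](C)[cH:9][cH:5][cH:1][cH:10]1.O=[C:11]=[O:6]`

The two reactions shown share their class: either one, taken from left to right as drawn, is a retro-Diels-Alder loss of carbon dioxide from the bicyclic adduct of a 2-pyrone and an alkyne.

In both the trifluoromethyl member and the methylthio member, the left-hand side is a single molecule: a six-membered carbon ring of C1, C5, C9, C8, C7 and C10, bridged between C1 and C8 by O6 and the carbonyl carbon C11, with a methyl group on C8. The right-hand side of each holds two molecules: carbon dioxide, made up of C11, O6 and the carbonyl oxygen, and a benzene ring. The bonds C8-C11 and C1-O6 are gone, and no bond joins a new pair of atoms. O6-C11 rises to a double bond. C8-C9, C8-C7, C5-C1 and C1-C10, drawn single on the left-hand side, gain double-bond character as bonds of the benzene ring; C9-C5 and C7-C10, drawn double on the left-hand side, are bonds of that ring on the right-hand side.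

The one changed group stands on C7: a trifluoromethyl group in the trifluoromethyl member, a methylthio group in the methylthio member. On the left-hand side, C7 is an alkene carbon next to C8, where C8-C11 breaks, and C10 lies between C7 and C1, where C1-O6 breaks. On the right-hand side, the group stands on the benzene ring at C7, next to the methyl-bearing C8.

Reactants and products keep the structures optimised at B3LYP-D3(BJ)/def2-SVP, at whichever level their energy is computed; only the level changes; the reaction energies stay electronic and in the gas phase; right-hand side less left-hand side, taken between the separate, relaxed molecules of the two sides: that is either member's reaction energy; a difference of 1.0 kcal/mol or less is too close to call; above that, the lower reaction energy is the more negative or less positive one.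

The trifluoromethyl member's reaction energy at B3LYP/def2-SVP amounts to -54.8 kcal/mol, the methylthio member's to -51.9 kcal/mol; the difference comes to 2.9 kcal/mol, and the lower value belongs to the trifluoromethyl member.

At B3LYP-D3(BJ)/def2-SVP, -48.6 kcal/mol is computed as the reaction energy of the trifluoromethyl member, -45.5 kcal/mol as that of the methylthio member, so that the trifluoromethyl member lies 3.1 kcal/mol lower.

Subtracting the trifluoromethyl member's reaction energy from the methylthio member's gives the energy of a formal exchange: the methylthio member's reaction forwards, the trifluoromethyl member's backwards.

The shifts from B3LYP/def2-SVP to B3LYP-D3(BJ)/def2-SVP are +6.2 kcal/mol (the trifluoromethyl member) and +6.4 kcal/mol (the methylthio member); the difference was +2.9 kcal/mol and becomes +3.1 kcal/mol: a change of 0.2 kcal/mol.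

For this class the count runs over 326 pairs, which draw on 245 reactions: a pair's difference changes by a median of 0.2 kcal/mol, against 5.8 kcal/mol for a reaction energy alone, both as sizes; in eight pairs out of ten the change is 0.4 kcal/mol or less; 248 pairs can be ranked at B3LYP/def2-SVP, and at B3LYP-D3(BJ)/def2-SVP the ranking is unchanged in 236, reversed in none and lost, as too close, in 12; this pair is part of that count.

Given a further pair from this class, estimate the difference at B3LYP-D3(BJ)/def2-SVP by the one at B3LYP/def2-SVP; eight times out of ten the two lie within 0.4 kcal/mol; of the 248 ranked pairs the ranking survives in 236; the 0.2 kcal/mol of a difference compares with 5.8 kcal/mol for a reaction energy on its own: at least double; whether either level is right in itself, these counts do not say.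

Carried over unchanged, this pair's difference would be off by 0.2 kcal/mol, within the 0.4 kcal/mol allowed; the ranking is the same both times: the trifluoromethyl member lies lower at B3LYP/def2-SVP and at B3LYP-D3(BJ)/def2-SVP.

How often such an estimate holds was counted on some computed cases of the class; for further cases it may hold less often.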